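`CC(C)c1cccc(c1NC([NH:2][c:3]1nc2[c:5]([cH:4]ccc2)[n:7]1-[c:10]1[c:8]([Cl:9])ccc(C(O)=O)[cH:1]1)=O)C(C)C`

I start with the rings. A benzimidazole holds a benzene ring on its nitrogen N7, and the single bond N7-C10 joins them. `CC(C)c1cccc(c1NC([NH:2][c:3]1nc2[c:5]([cH:4]ccc2)[n:7]1-[c:10]1[c:8]([Cl:9])ccc(C(O)=O)[cH:1]1)=O)C(C)C` I follow the rest of the drawing. C3 sits between N7 and the other ring nitrogen, and it carries N2. N2 belongs to a urea, and the urea ends on a further benzene ring with an isopropyl group on each side of its nitrogen. The ring on N7 also carries a carboxylic acid on the carbon beside C1.

The neural network potential OrbMol v2 produced geometries and energies. I take N7-C10 as my axis. The motion is a turn around the bond linking two aromatic rings, by way of the flat form. I hold the benzimidazole still in my mind and swing the other ring. Of the four atoms beside the axis, C8 bears a chlorine, C1 bears a hydrogen, C3 bears a nitrogen substituent and C5 belongs to a fused ring. The urea travels with the benzimidazole, and the acid travels with the swinging ring.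

Which atoms meet at the saddle, and how near do they come? How far do the rings turn toward one plane? Does the axis stretch, and does the angle at C10 open? How tall is the climb, and where does the end lie?

Only this passage was computed, not the one that brings C3 past C8. That keeps me on a single route. I walk it now. At the transition state C3 faces C1 and C5 faces C8. At the transition state the twist of one ring against the other comes to 12°; it is about 75° in the first minimum and about 60° in the second minimum. The dihedral angle C3-N7-C10-C8 is 174° in the transition state. Where C3 passes C1, the nearest approach is N2···H1 at 2.04 Å. At the transition state, where C5 meets C8, H4···Cl9 is down to 2.37 Å. I turn to the frame. The angle N7-C10-C8 runs from 121° in the first minimum to 128° in the transition state and to 121° in the second minimum. In the first minimum N7-C10 is 1.42 Å, at the saddle point 1.44 Å, in the second minimum 1.41 Å.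

The potential stands in for ωB97M-V/def2-TZVPD. I move from shape to energy. Gas-phase electronic energy is meant, counted from the first minimum. I read off a climb of 27.3 kcal/mol to the saddle point. The path began from a single starting conformer. The end lies at 0.2 kcal/mol against the start, which counts as level.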